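`COC(=O)[C:3](C)=[N+:7]=[N-:2].C[C:6]#[C:5]Br>>COC(=O)[C@@:3]1(C)[N:7]=[N:2][C:6](C)=[C:5]1Br`

`CC(=O)[C:3](C)=[N+:7]=[N-:2].C[C:6]#[C:5]Br>>CC(=O)[C@:3]1(C)[N:7]=[N:2][C:6](C)=[C:5]1Br`

One class holds both reactions shown: taken from left to right as drawn, either one is a 1,3-dipolar cycloaddition of a diazo compound to an alkyne.

The methoxycarbonyl member and the acetyl member share one alkyne on the left-hand side, with bromine on C5 and a methyl group on C6. Beside it stands a diazo compound: C3 carries a methyl group and the varied group, and is bonded to N7, which is bonded to the terminal N2. Formally, N7 is positive and N2 negative. The right-hand side of each reaction is a single neutral molecule, a five-membered ring running C3, N7, N2, C6, C5 and back to C3. This ring has two bonds that the left-hand side lacks: C3-C5 and N2-C6. No link between two atoms is gone altogether. What is gone is one bond of the double bond C3-N7, which is single on the right-hand side, and one bond of the triple bond C5-C6, which is double there. The formal charges on N7 and N2 are gone as well. The one group changed is the group on C3: methoxycarbonyl in the methoxycarbonyl member, acetyl in the acetyl member. On both sides it sits directly on C3, an atom whose bonds change; on the right-hand side, C3 is a ring carbon.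

The four reaction energies are electronic energies, computed at B3LYP-D3(BJ)/def2-SVP; for both members the reaction energy is taken between the separate, relaxed molecules of the two sides, right-hand side less left-hand side; lower means more negative or less positive, and a lower member is named only where the two differ by more than 1.0 kcal/mol; the structures of reactants and products were optimised once, in the gas phase, and both media use them. For the reaction energy in the gas phase the calculation returns -51.2 kcal/mol for the methoxycarbonyl member and -51.0 kcal/mol for the acetyl member: too close to call, the difference being 0.2 kcal/mol. Taken in a conductor-like polarizable continuum model of acetonitrile, the reaction energy is -51.7 kcal/mol in the methoxycarbonyl member's case and -50.3 kcal/mol in the acetyl member's; the two differ by 1.4 kcal/mol, with the methoxycarbonyl member the lower. Run the acetyl member's reaction forwards and the methoxycarbonyl member's backwards, on paper: the energy of that exchange is the acetyl member's reaction energy less the methoxycarbonyl member's. Putting the conductor-like model of acetonitrile in place of the gas phase shifts the methoxycarbonyl member's reaction energy by -0.5 kcal/mol and the acetyl member's by +0.7 kcal/mol; with its sign, the difference is +0.2 kcal/mol before and +1.4 kcal/mol after the change, 1.2 kcal/mol apart. In this class, where 329 pairs of 315 reactions are counted, 0.6 kcal/mol is the median size of a difference's change, 1.0 kcal/mol that of a reaction energy's shift; in eight pairs out of ten the change is 1.6 kcal/mol or less; a lower member is named in the gas phase in 261 pairs; in the conductor-like model of acetonitrile that member stays lower in 227, gives way in none, and the call is too close in 34; this pair is one of the pairs counted for the class. If a pair is a new one of this class, estimate the difference in the conductor-like model of acetonitrile by the one in the gas phase; eight times out of ten the two lie within 1.6 kcal/mol; in 227 of the 261 ranked pairs the lower member stays the same; a difference changes by 0.6 kcal/mol in the median, a reaction energy on its own shifts by 1.0 kcal/mol: more, though not twice as much; the 1.6 kcal/mol reflects how the differences scatter, not how accurate the continuum model is. For this pair the rule is off by 1.2 kcal/mol, a miss within the 1.6 kcal/mol that covers eight pairs in ten; and a ranking is possible in the conductor-like model of acetonitrile (the methoxycarbonyl member lower) but not in the gas phase.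

How often such an estimate holds was counted on some computed cases of the class; for further cases it may hold less often.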